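Question: for the fragmentation `C[N:8](O)[C:2](=[O:6])[CH2:4][C:3](N)=O>>[O:6]=[C:2]=[CH2:4].C[N:8](O)[C:3](N)=O`, what would one foresee from the structures alone for the barrier, for the lengths of N8-C3 and C4-C3 at the saddle point and for the position of that saddle point, and what does the calculation return on each item?

The forecaster thought at once of a nitrogen that changes its carbonyl partner. As drawn, the reactant `C[N:8](O)[C:2](=[O:6])[CH2:4][C:3](N)=O` carries the methyl and hydroxy groups on N8. N8 is bonded to the carbonyl carbon C2, C2 to the methylene carbon C4, and C4 to the carbon C3 of the primary amide group. In the step N8-C3 forms, while C4-C3 breaks and N8-C2 breaks. C2, C4 and O6 depart as `C=C=O`, and what remains is `CN(O)C(N)=O`.

The forecaster pictured N8, C2, C4 and C3 in a four-membered cyclic arrangement at the saddle point. It reasoned that the lone pair on nitrogen would have to reach C3 while its bond to C2 was still partly intact. The forecaster argued that the barrier should be high, because strong bonds would be breaking and the new bond would form through a poorly aligned ring. It thought that the hydroxy group on N8 would make the bond to C2 easier to loosen, that the primary amide would accept the nitrogen moderately well, and that C4 could leave acceptably as the end carbon of the cumulated product. The forecaster judged these aids to be mild, so the barrier was still expected to stay in the high range.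

On the geometry, the forecaster reasoned that C4-C3 should be well stretched, since the cumulated system would appear only when that bond was largely gone. The new N8-C3 bond was expected to be partly made. The forecaster concluded that making and breaking would be comparably advanced, so the saddle point should lie in the central region.

Now the calculation, starting with the geometry. The optimised saddle point has a single imaginary frequency of 518i cm-1, and four of the five labelled atoms form a ring there, with O6 standing outside it. The new bond comes with an N8-C3 distance of 1.85 Å at the transition state, on its way to an N8-C3 distance of 1.40 Å at the product end of the path. The blind forecast of 1.90 Å for N8-C3 at the transition state is 0.05 Å longer than the calculated value and counts as a hit. The carbon-carbon bond that is given up starts from a C4-C3 distance of 1.53 Å at the reactant end of the path and reaches a C4-C3 distance of 2.10 Å at the transition state. As to this length, the forecast of 2.05 Å for C4-C3 is 0.05 Å shorter than the calculated value and counts as a hit. The third bond goes from an N8-C2 distance of 1.35 Å at the reactant end of the path to an N8-C2 distance of 1.52 Å at the transition state.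

How far have the bonds come? A word on terms is needed: by bond order is meant the Wiberg bond order in the IAO basis, by charge the IAO charge, at B3LYP-D3(BJ)/def2-SVP. In these terms N8-C3 has covered 41% of the way to its product bond order at the transition state, and C4-C3 has covered 58% of the way to its product bond order. For the old bond of the nitrogen, N8-C2 has covered 37% of the way to its product bond order. Over all of them, on average the three forming and breaking bonds stand at 45% of their change in bond order, and the calculation attaches a synchronicity of 0.86 at the transition state. The motion at the saddle point can be divided among the same bonds: of the stretching of the three forming and breaking bonds in the imaginary mode, C4-C3 makes up 60%, and of the stretching of the three forming and breaking bonds in the imaginary mode, N8-C3 makes up 34%. On the course of the reaction, the path runs in one stage. Regarding the place of the saddle point on the path, the blind forecast that the transition state would be central holds: the saddle point is central.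

The energies remain, and they need a convention: the level is ωB97M-V/def2-TZVP//B3LYP-D3(BJ)/def2-SVP in the gas phase and the energies are given in electronic energy, unless something else is named; a barrier is counted from the minimum at the reactant end of the path. Between reactant and the two fragments the calculation finds a 26.3 kcal/mol reaction energy in electronic energy between the minima at the two ends of the path at ωB97M-V/def2-TZVP//B3LYP-D3(BJ)/def2-SVP in the gas phase. The climb to the saddle point comes out as a barrier of 66.2 kcal/mol in electronic energy above the minimum at the reactant end of the path at ωB97M-V/def2-TZVP//B3LYP-D3(BJ)/def2-SVP in the gas phase. The blind forecast of 49.0 kcal/mol for the barrier in electronic energy above the minimum at the reactant end of the path at ωB97M-V/def2-TZVP//B3LYP-D3(BJ)/def2-SVP in the gas phase lies 17.2 kcal/mol under the calculated value.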